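Start with the bonds, class. In `OC[C@H]1CC[O:9][CH2:4]1` the carbon C4 carries two hydrogens, H4a and H4b, and sits next to the ring oxygen O9. Two bonds break, C4-H4a and C4-H4b. One bond forms, H4a-H4b. Both hydrogens leave from the same carbon and go off as `[H][H]`. What stays? The five-membered ring with its hydroxymethyl side chain, now drawn as `OC[C@H]1CC[O+:9]=[C-:4]1`: C4 has no hydrogen left and bears a formal negative charge, O9 bears a formal positive charge, and O9-C4 rises to a double bond in the drawing.

Which atoms take part at the saddle point? C4, H4a and H4b, and there they form a ring of three atoms. You can read that from the list of bonds: each of the three is joined to the other two by a bond that is either going or coming.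

The saddle point and the minima on both sides of it were optimised at B3LYP-D3(BJ)/def2-SVP in the gas phase. Every other level in today's case is a single point on those geometries. That leaves you with three questions. How high is the barrier at the geometry's own level? What do the other levels give for the same saddle point? And by how much does each one move the number?

Before any energy, the convention: energies are given in electronic energy at B3LYP-D3(BJ)/def2-SVP in the gas phase, unless something else is named, and a barrier is counted from the minimum at the reactant end of the path.

Now the barriers. For this step the calculation gives an 82.7 kcal/mol barrier in electronic energy above the minimum at the reactant end of the path at B3LYP-D3(BJ)/def2-SVP in the gas phase. Take away the dispersion term and you have an 83.6 kcal/mol barrier in electronic energy above the minimum at the reactant end of the path at B3LYP/def2-SVP//B3LYP-D3(BJ)/def2-SVP in the gas phase. What about the next level? There the calculation gives an 89.8 kcal/mol barrier in electronic energy above the minimum at the reactant end of the path at M06-2X/def2-TZVP//B3LYP-D3(BJ)/def2-SVP in the gas phase. The fourth level yields an 87.1 kcal/mol barrier in electronic energy above the minimum at the reactant end of the path at ωB97M-V/def2-TZVP//B3LYP-D3(BJ)/def2-SVP in the gas phase.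

Next, the reaction energies, in the same order of levels. For the geometry's own level the calculation gives a reaction energy of 70.6 kcal/mol in electronic energy between the minima at the two ends of the path at B3LYP-D3(BJ)/def2-SVP in the gas phase. Leaving the dispersion term out gives a reaction energy of 69.9 kcal/mol in electronic energy between the minima at the two ends of the path at B3LYP/def2-SVP//B3LYP-D3(BJ)/def2-SVP in the gas phase. Then you find a reaction energy of 70.6 kcal/mol in electronic energy between the minima at the two ends of the path at M06-2X/def2-TZVP//B3LYP-D3(BJ)/def2-SVP in the gas phase. Finally there is a reaction energy of 68.6 kcal/mol in electronic energy between the minima at the two ends of the path at ωB97M-V/def2-TZVP//B3LYP-D3(BJ)/def2-SVP in the gas phase.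

Only now the shifts of the barrier against the geometry's own level. What does the dispersion term do? According to the calculation, at B3LYP-D3(BJ)/def2-SVP, in electronic energy, the D3(BJ) dispersion term moves the barrier, counted from the minimum at the reactant end of the path, by 0.9 kcal/mol, which counts as about the same. And the change of level? As the calculation has it, going from B3LYP-D3(BJ)/def2-SVP to M06-2X/def2-TZVP//B3LYP-D3(BJ)/def2-SVP, in electronic energy in the gas phase, raises the barrier, counted from the minimum at the reactant end of the path, by 7.1 kcal/mol. For the remaining level, going from B3LYP-D3(BJ)/def2-SVP to ωB97M-V/def2-TZVP//B3LYP-D3(BJ)/def2-SVP, in electronic energy in the gas phase, raises the barrier, counted from the minimum at the reactant end of the path, by 4.4 kcal/mol.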